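`C[C@@H:4]1[CH:2]=[C:8](c2cccc([N+](=O)[O-])c2)[CH2:1][S:7]1(=O)=O>>C/[CH:4]=[CH:2]/[C:8](c1cccc([N+](=O)[O-])c1)=[CH2:1].O=[S:7]=O`

`C[C@H:4]1[CH:2]=[C:8](C2CCC2)[CH2:1][S:7]1(=O)=O>>C/[CH:4]=[CH:2]/[C:8](C1CCC1)=[CH2:1].O=[S:7]=O`

Taken from left to right as drawn, each of the two reactions is a cheletropic loss of sulfur dioxide from a 3-sulfolene to a diene.

Apart from the opposite configuration drawn at C4, which does not affect the energies, the one change between the two drawings stands on C8: the 3-nitrophenyl member carries a 3-nitrophenyl group there, the cyclobutyl member a cyclobutyl group. On the left-hand side of each reaction stands one molecule, a five-membered ring with a sulfur atom in it that bears two oxygens. Round that ring run S7, C4 with its methyl group, C2, C8 and C1, and C1 closes back onto S7. C2 and C8 share the ring's double bond. On the right-hand side stand two molecules: sulfur dioxide, which is S7 with its two oxygens, and an open-chain diene. For both members the bond changes on the drawing are the same. The bonds C4-S7 and C1-S7 break, and the ring is open. C4-C2 rises to a double bond, C8-C1 rises to a double bond, and C2-C8 drops to a single bond. The diene reads methyl, C4, C2, C8, C1, with C1 as its terminal methylene. The changed group sits directly on C8, an atom whose bonds change, on both sides of the arrow: on the left on a ring carbon between C1 and C2, on the right on an inner diene carbon between the same two atoms. In the 3-nitrophenyl member the nitro group stands further off, on the benzene ring attached to C8.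

The structures of reactants and products were optimised once, at B3LYP-D3(BJ)/def2-SVP, and both levels use them; which member has the lower, that is the more negative, reaction energy is said only for differences above 1.0 kcal/mol; the four reaction energies are electronic energies, computed for the gas phase; for both members the reaction energy is taken between the separate, relaxed molecules of the two sides, right-hand side less left-hand side.

At B3LYP-D3(BJ)/def2-SVP the reaction energy of the 3-nitrophenyl member is 9.3 kcal/mol and that of the cyclobutyl member 10.0 kcal/mol, 0.7 kcal/mol from each other: no lower member is named.

The 3-nitrophenyl member's reaction energy at ωB97M-V/def2-TZVP amounts to 17.2 kcal/mol, the cyclobutyl member's to 18.8 kcal/mol, so that the 3-nitrophenyl member lies 1.6 kcal/mol lower.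

Run the cyclobutyl member's reaction forwards and the 3-nitrophenyl member's backwards, on paper: the energy of that exchange is the cyclobutyl member's reaction energy less the 3-nitrophenyl member's.

The step from B3LYP-D3(BJ)/def2-SVP to ωB97M-V/def2-TZVP changes the reaction energy of the 3-nitrophenyl member by +7.9 kcal/mol and that of the cyclobutyl member by +8.8 kcal/mol; that takes the difference from +0.7 kcal/mol to +1.6 kcal/mol: a change of 0.9 kcal/mol.

For 397 counted pairs from 293 reactions of the class, signs aside, the median is 9.1 kcal/mol for a reaction energy's shift and 0.7 kcal/mol for a difference's change, and 1.5 kcal/mol bounds the change in eight pairs out of ten; of 300 pairs with a lower member at B3LYP-D3(BJ)/def2-SVP, that member is still the lower at ωB97M-V/def2-TZVP in 269, the other one in none, and the call is too close in 31; the pairs counted for the class include this pair.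

On a further pair from this class, carry the difference at B3LYP-D3(BJ)/def2-SVP over unchanged; eight times out of ten the difference at ωB97M-V/def2-TZVP lies within 1.5 kcal/mol of that; of the 300 ranked pairs the ranking survives in 269; single reaction energies are shifted at least twice as much, 9.1 kcal/mol against 0.7 kcal/mol in the median; whether either level is right in itself, these counts do not say.

For this pair the rule is off by 0.9 kcal/mol, a miss within the 1.5 kcal/mol that covers eight pairs in ten; at B3LYP-D3(BJ)/def2-SVP no lower member can be named, while at ωB97M-V/def2-TZVP the 3-nitrophenyl member lies lower.

How often such an estimate holds was counted on some computed cases of the class; for further cases it may hold less often.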